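Question: at the transition state of `CC(C)C[C:6]#[CH:5].C[B:3](C)[Cl:7]>>CC(C)C/[C:6](=[CH:5]/[B:3](C)C)[Cl:7]`, which contact has formed, boron to C5 or chlorine to C6, and how high is the barrier?

The step drawn here, read from left to right, is a haloboration of an alkyne, boron and the halogen adding to one side over four centres. Partner A is `[CH:5]#[C:6]CC(C)C`, which bears C5 and C6, and partner B is `C[B:3](C)[Cl:7]`, which bears B3 and Cl7. In the drawing, C5 is the terminal alkyne carbon and carries one hydrogen, while C6 is the inner alkyne carbon and carries the isobutyl group. B3 carries two methyl groups and Cl7. In the product, boron still has three neighbours, with C5 in the place of chlorine, and C6 carries Cl7 beside the isobutyl group. Four atoms react: C5, C6, B3 and Cl7. Two bonds form, C5-B3 and C6-Cl7, and one breaks, B3-Cl7. C5-C6 is drawn triple on the left and double on the right.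

This leaves several questions open. How do the three bond changes stand against one another at the saddle point? Which partner gives electrons to the other? What does it cost to bend each partner into shape?

Take the geometry and the bonding. The bond orders are of Wiberg's kind, in the IAO basis and the charges are IAO charges, at B3LYP-D3(BJ)/def2-SVP. The optimised saddle point has a single imaginary frequency of 282i cm-1, and its reacting atoms lie with C5-B3 at 1.70 Å and C6-Cl7 at 2.48 Å and B3-Cl7 at 2.03 Å at the transition state. For comparison, the two new bonds end with a C5-B3 distance of 1.56 Å at the product end of the path and a C6-Cl7 distance of 1.76 Å. In terms of bond order, C5-B3 has covered 62% of the way to its product bond order at the transition state, B3-Cl7 has covered 39% of the way to its product bond order, and C6-Cl7 has covered 21% of the way to its product bond order. This answers the opening question about the two contacts: C5-B3 is further along than C6-Cl7 at the transition state. For the bond that breaks, at the transition state, B3-Cl7 is further along than C6-Cl7. Along the reaction coordinate, on average the three forming and breaking bonds stand at 41% of their change in bond order at the transition state, and the saddle point is central.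

What moves as the system crosses the saddle? C6-Cl7 makes up 66% of the stretching of the three forming and breaking bonds in the imaginary mode, while C5-B3 makes up 15% of the stretching of the three forming and breaking bonds in the imaginary mode.

Now the flow of electrons. On the orbital side, the gap from the HOMO of partner A to the LUMO of partner B at B3LYP-D3(BJ)/def2-SVP, 6.6 eV, is smaller than the gap from the HOMO of partner B to the LUMO of partner A at B3LYP-D3(BJ)/def2-SVP, 8.9 eV. The chlorine atom on its way between the two partners appears as Cl7 with a charge of -0.12 e at the reactant end of the path and Cl7 with a charge of -0.27 e at the transition state. The carbon that receives it appears as C6 with a charge of -0.01 e at the reactant end of the path and C6 with a charge of 0.21 e at the transition state.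

The energies come next. The setting, unless another is named: electronic energy, ωB97M-V/def2-TZVP//B3LYP-D3(BJ)/def2-SVP, the gas phase, with a barrier measured from the complex of the two partners. For the cost of reaching the saddle geometry, the electronic distortion energy of partner B at B3LYP-D3(BJ)/def2-SVP in the gas phase, 28.0 kcal/mol, is larger than that of partner A, 16.3 kcal/mol. Against that cost stands an electronic interaction energy of -32.5 kcal/mol between the two distorted partners at the transition state at B3LYP-D3(BJ)/def2-SVP in the gas phase.

The answer to the second half of the question is a 19.9 kcal/mol barrier at ωB97M-V/def2-TZVP//B3LYP-D3(BJ)/def2-SVP in the gas phase, in electronic energy, above the complex of the two partners. The step ends with a reaction energy of -6.5 kcal/mol at ωB97M-V/def2-TZVP//B3LYP-D3(BJ)/def2-SVP in the gas phase, in electronic energy, between the minima at the two ends of the path.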